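Notes to self on what "the barrier" means for this cycloaddition. Start with the drawing. The ylide `C/[N+:8]([CH2-:3])=[CH:4]/C#N` has C3 as a bare methylene end carrying the formal negative charge, N8 carrying a methyl group and the formal positive charge, and C4 carrying a cyano group. The alkene `CC(=O)O[CH:6]=[CH2:7]` has C6 bonded to the acetate oxygen and C7 as a terminal methylene. C4-C6 forms and C3-C7 forms, and the product `CC(=O)O[C@H]1CCN(C)[C@@H]1C#N` is a five-membered ring with nitrogen in it. The transition state has the endo shape.

The forecaster reasoned that the ylide is a reactive, high-energy species tempered by its cyano group. It reasoned that the alkene is unactivated but polarizable, so the barrier should be neither negligible nor forbidding. For the reaction energy the forecaster argued that trading two pi bonds for two sigma bonds should release a great deal of energy, and that quenching the dipole in an unstrained ring should add to that.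

Reminder for further down, on the treatment of soft vibrations named after Grimme: zero-point energy and enthalpy stay harmonic, while each vibration's entropy is placed between the harmonic-oscillator value and the free-rotor value, sliding toward the rotor as the vibration gets softer.

Convention before any number: energies are given in electronic energy at ωB97M-V/def2-TZVP//B3LYP-D3(BJ)/def2-SVP in the gas phase, unless something else is named, and a barrier is counted from the separated molecules. For the climb to the saddle point the calculation gives a 5.7 kcal/mol barrier in electronic energy above the separated molecules at ωB97M-V/def2-TZVP//B3LYP-D3(BJ)/def2-SVP in the gas phase. On the activation side, the blind forecast of 11.0 kcal/mol for the barrier in electronic energy above the separated molecules at ωB97M-V/def2-TZVP//B3LYP-D3(BJ)/def2-SVP in the gas phase was 5.3 kcal/mol too high. The ring closure as a whole comes with a reaction energy of -64.6 kcal/mol in electronic energy between the separate, relaxed molecules of the two sides at ωB97M-V/def2-TZVP//B3LYP-D3(BJ)/def2-SVP in the gas phase. The blind forecast of -47.0 kcal/mol for the reaction energy in electronic energy between the separate, relaxed molecules of the two sides at ωB97M-V/def2-TZVP//B3LYP-D3(BJ)/def2-SVP in the gas phase was 17.6 kcal/mol too high.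

Now the kind of energy, step by step. With vibrations included at their lowest level, going from electronic energy to electronic energy with zero-point energy at B3LYP-D3(BJ)/def2-SVP in the gas phase raises the barrier, counted from the separated molecules, by 2.0 kcal/mol. The thermal step is next: going from electronic energy to enthalpy at B3LYP-D3(BJ)/def2-SVP in the gas phase raises the barrier, counted from the separated molecules, by 1.2 kcal/mol. The same saddle point then reads as a 6.9 kcal/mol barrier in enthalpy above the separated molecules at ωB97M-V/def2-TZVP//B3LYP-D3(BJ)/def2-SVP in the gas phase. With the harmonic entropy in, I get a 20.8 kcal/mol barrier in free energy (harmonic, 1 atm) above the separated molecules at ωB97M-V/def2-TZVP//B3LYP-D3(BJ)/def2-SVP in the gas phase. With the soft vibrations treated as in the reminder above, the optimised structures yield a 21.5 kcal/mol barrier in free energy (low modes after Grimme, 1 atm) above the separated molecules at ωB97M-V/def2-TZVP//B3LYP-D3(BJ)/def2-SVP in the gas phase. Changing the standard state leaves a 19.6 kcal/mol barrier in free energy (low modes after Grimme, 1 M) above the separated molecules at ωB97M-V/def2-TZVP//B3LYP-D3(BJ)/def2-SVP in the gas phase.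

Last, where the count starts. The two partners form a complex on the way in, and from that zero the climb is a 10.4 kcal/mol barrier in electronic energy above the complex of the two partners at ωB97M-V/def2-TZVP//B3LYP-D3(BJ)/def2-SVP in the gas phase. In free energy from the same zero it is a 12.9 kcal/mol barrier in free energy (low modes after Grimme, 1 atm) above the complex of the two partners at ωB97M-V/def2-TZVP//B3LYP-D3(BJ)/def2-SVP in the gas phase. For the distance between the two zeros at the geometry level, counted from the complex of the two partners the barrier in electronic energy at B3LYP-D3(BJ)/def2-SVP in the gas phase is 7.2 kcal/mol higher than counted from the separated molecules. Keep basis-set superposition in mind: with a double-zeta basis, partners that sit close use each other's basis functions, so the complex and the saddle point both come out a few kcal/mol too low relative to the separated molecules.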